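`Br[C:2]([CH:7]=[CH2:3])=[CH2:6].CC(C)[CH:8]=[O:1]`

Bonds to make: C3-C8 forms, and C6-O1 forms. Nothing is cut outright. C3-C7 drops to a single bond. C2-C6 drops to a single bond. C8-O1 drops to a single bond. C7-C2 rises to a double bond. The partners are `Br[C:2]([CH:7]=[CH2:3])=[CH2:6]` and `CC(C)[CH:8]=[O:1]`, and the outcome is `CC(C)[C@@H:8]1[CH2:3][CH:7]=[C:2](Br)[CH2:6][O:1]1`. I count the reacting atoms: C3, C7, C2, C6, O1, C8. At the saddle point they form a ring of six atoms, and its shape is endo. The bromine stays on C2 throughout. The isopropyl group stays on C8.

Now the question. How high is the barrier? And which number do I mean when I say that? I fix a convention before anything else: barriers are counted from the separated molecules; unless something else is named they are given in electronic energy, in the gas phase, at ωB97M-V/def2-TZVP//B3LYP-D3(BJ)/def2-SVP. With that settled, the calculation finds a 27.0 kcal/mol barrier in electronic energy above the separated molecules at ωB97M-V/def2-TZVP//B3LYP-D3(BJ)/def2-SVP in the gas phase.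

That is the bare number. I move through the kinds of energy one at a time. Zero-point energy is the vibrational energy that a molecule keeps even in its ground vibrational state. With it included I get a 29.2 kcal/mol barrier in electronic energy with zero-point energy above the separated molecules at ωB97M-V/def2-TZVP//B3LYP-D3(BJ)/def2-SVP in the gas phase. Next in line, the same saddle point carries a 28.2 kcal/mol barrier in enthalpy above the separated molecules at ωB97M-V/def2-TZVP//B3LYP-D3(BJ)/def2-SVP in the gas phase. I take the next kind in turn, and it comes out as a 42.7 kcal/mol barrier in free energy (harmonic, 1 atm) above the separated molecules at ωB97M-V/def2-TZVP//B3LYP-D3(BJ)/def2-SVP in the gas phase. How much does that move change? Here going from electronic energy to free energy (harmonic, 1 atm) at B3LYP-D3(BJ)/def2-SVP in the gas phase raises the barrier, counted from the separated molecules, by 15.7 kcal/mol. What happens when the low modes are treated differently? Then I have a 43.3 kcal/mol barrier in free energy (low modes after Grimme, 1 atm) above the separated molecules at ωB97M-V/def2-TZVP//B3LYP-D3(BJ)/def2-SVP in the gas phase. I change the standard state as well and arrive at a 41.4 kcal/mol barrier in free energy (low modes after Grimme, 1 M) above the separated molecules at ωB97M-V/def2-TZVP//B3LYP-D3(BJ)/def2-SVP in the gas phase.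

One saddle point, several numbers so far. Now the other choice. From where do I count? I move the starting point, and the computed result is a 29.3 kcal/mol barrier in electronic energy above the complex of the two partners at ωB97M-V/def2-TZVP//B3LYP-D3(BJ)/def2-SVP in the gas phase. The same starting point also yields a 33.3 kcal/mol barrier in free energy (low modes after Grimme, 1 atm) above the complex of the two partners at ωB97M-V/def2-TZVP//B3LYP-D3(BJ)/def2-SVP in the gas phase. How far apart do the two starting points lie? I find that counted from the complex of the two partners the barrier in electronic energy at B3LYP-D3(BJ)/def2-SVP in the gas phase is 3.3 kcal/mol higher than counted from the separated molecules. One caution: in a basis of this size each partner borrows the other's basis functions once the two are close, which lowers the complex and the transition state by a few kcal/mol against the separated molecules (basis-set superposition).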